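The forecaster was handed the structures, the bonds that change, the level and the medium, and it saw no number of the calculation. The step before it was this: `CC(C)/[CH:3]=[S+:8]/[O-:6].c1coc([CH:2]=[CH2:1])n1>>CC(C)[C@@H:3]1[S:8][O:6][CH2:1][C@H:2]1c1ncco1`.

The step drawn here, read from left to right, is a 1,3-dipolar cycloaddition of a sulfine (a thiocarbonyl oxide) to an alkene.

Partner A is `CC(C)/[CH:3]=[S+:8]/[O-:6]`, which bears C3, O6 and S8, and partner B is `[CH2:1]=[CH:2]c1ncco1`, which bears C1 and C2.

What does the drawing offer? C3 carries an isopropyl group and is doubly bonded to S8, and S8 carries O6, which bears the formal negative charge. C2 carries the oxazole ring, and C1 is the terminal methylene end of the vinyl group. The new bonds are C3-C2 and O6-C1, and they close a five-membered ring of C3, S8, O6, C1 and C2. C3-S8 and C2-C1 each drop to a single bond.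

Which contact should be the tighter one at the transition state? The forecaster reasoned that the small, negatively charged O6 would reach in to the exposed terminal carbon C1. It expected O6-C1 to be the shorter contact for that reason. The forecaster expected C3-C2 to stay noticeably longer between its two substituted carbons.

How high should the climb be? The forecaster judged the alkene weakly activated and the sulfine a dipole without strongly polarising substituents. It reasoned that the loss of freedom on bringing two molecules together would add an entropic penalty to the free-energy barrier.

Where along the path should the saddle point stand? The forecaster concluded that the transition state would lie midway between the two ends, close neither to the reactants nor to the product.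

What sort of path joins the two sides? The calculation locates a transition state with a single imaginary frequency of 438i cm-1, and the path has a single stage. C3-C2 makes up 45% of the stretching of the two forming bonds in the imaginary mode, and O6-C1 makes up 55% of the stretching of the two forming bonds in the imaginary mode.

Which frontier orbitals face each other across the two molecules? Partner B offers the HOMO of partner B at -6.5 eV at B3LYP-D3(BJ)/def2-SVP, and partner A offers the LUMO of partner A at -1.9 eV at B3LYP-D3(BJ)/def2-SVP. The other pairing starts from the HOMO of partner A at -6.6 eV at B3LYP-D3(BJ)/def2-SVP and ends at the LUMO of partner B at -1.4 eV at B3LYP-D3(BJ)/def2-SVP. The gap from the HOMO of partner B to the LUMO of partner A at B3LYP-D3(BJ)/def2-SVP, 4.5 eV, is smaller than the gap from the HOMO of partner A to the LUMO of partner B at B3LYP-D3(BJ)/def2-SVP, 5.3 eV.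

Now the height of the climb. What follows is free energy (harmonic, 1 M) at ωB97X-D/def2-TZVP on geometries from B3LYP-D3(BJ)/def2-SVP in the gas phase wherever nothing else is named, with each barrier counted from the separated molecules. The transition state computed for this step is the exo one. The calculation arrives at a barrier in free energy (harmonic, 1 M) above the separated molecules at ωB97X-D/def2-TZVP//B3LYP-D3(BJ)/def2-SVP in the gas phase that comes to 34.0 kcal/mol. The blind forecast of 26.0 kcal/mol for the barrier in free energy (harmonic, 1 M) above the separated molecules at ωB97X-D/def2-TZVP//B3LYP-D3(BJ)/def2-SVP in the gas phase lies 8.0 kcal/mol under the calculated value. For the whole step the computed balance is a reaction energy in free energy (harmonic, 1 M) between the separate, relaxed molecules of the two sides at ωB97X-D/def2-TZVP//B3LYP-D3(BJ)/def2-SVP in the gas phase that comes to -14.4 kcal/mol.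

Next come the two new bonds, one at a time. The optimised structure has C3-C2 measuring 2.33 Å at the transition state. The forecast of 2.35 Å for C3-C2 is 0.02 Å longer than the calculated value and counts as a hit. Turning to the carbon-oxygen contact, the same structure has O6-C1 measuring 1.98 Å. The forecast of 2.05 Å for O6-C1 is 0.07 Å longer than the calculated value and counts as a hit. The finished ring has C3-C2 measuring 1.56 Å at the product end of the path and O6-C1 measuring 1.42 Å.

How far have the bonds come at the saddle point? By bond order is meant the Wiberg bond order in the IAO basis, by charge the IAO charge, at B3LYP-D3(BJ)/def2-SVP. The two new bonds stand at a bond order of 0.32 for C3-C2 at the transition state and a bond order of 0.43 for O6-C1. The bonds of the starting molecules show a bond order of 1.34 for C3-S8, a bond order of 1.43 for C2-C1 and a bond order of 1.10 for S8-O6. C3-C2 has made 33% of its change in bond order, and O6-C1 has made 43% of its change in bond order. The two forming bonds have made 38% of their change in bond order on average.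

As to the place of the saddle point along the path, the blind forecast that the transition state would be central does not hold: the transition state is early.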